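`C[C@:4](c1ccccc1)([CH2:3][CH:9]=[CH2:5])[CH:2]=[CH2:6]`

The bond to make is C5-C6 and the bond to break is C3-C4, in the step `C[C@:4](c1ccccc1)([CH2:3][CH:9]=[CH2:5])[CH:2]=[CH2:6]>>C/[C:4](c1ccccc1)=[CH:2]\[CH2:6][CH2:5][CH:9]=[CH2:3]`. As drawn, from left to right, this step is a Cope rearrangement.

What is the starting molecule? It is a hydrocarbon built around one quaternary carbon, C4. Four groups sit on that carbon: a methyl group, a phenyl group, an allyl group made of C3, C9 and C5, and a vinyl group made of C2 and C6. All four groups differ, so C4 is a stereocentre as drawn.

Where are the reacting double bonds in this molecule? They are C5-C9 and C2-C6, and each ends in a methylene carbon, C5 on one side and C6 on the other. Between them the chain runs through C9, C3, C4 and C2. The two alkene units are therefore linked through C3-C4, the bond that breaks, while their two methylene ends, C5 and C6, are the atoms that join.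

What becomes of the remaining bonds among these six atoms? C5-C9 drops to a single bond. C2-C6 drops to a single bond. C9-C3 rises to a double bond. C4-C2 rises to a double bond.

What does the product look like? It is again a hydrocarbon with two double bonds. C3 is now the methylene end of a terminal alkene, joined to C9. C9 is bonded to C5, C5 to C6, and C6 to C2, so C5 and C6 are two methylene groups inside an open chain. That chain ends at the double bond C4-C2.

Which groups stand at the reacting atoms? The methyl and phenyl groups stay on C4 throughout. In the product both sit directly on the double bond C4-C2, and C4 is a stereocentre no longer. C2 and C9 each carry one hydrogen, and C3, C5 and C6 each carry two. C4 is the one reacting atom with a substituent other than hydrogen.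

What shape do the reacting atoms take at the saddle point? C5, C9, C3, C4, C2 and C6 form a ring of six atoms there, in the shape of a boat.

How far have C5-C6 and C3-C4 come at that point?

Counted from the minimum at the reactant end of the path, the energies are electronic, at B3LYP-D3(BJ)/def2-SVP in the gas phase; how far a bond has come is measured by the share made of its change in Wiberg bond order from end to end of the path. 34.7 kcal/mol up to the saddle point, -6.1 kcal/mol from end to end of the path. The saddle point has C5-C6 at 2.37 Å (bond order 0.31) and C3-C4 at 2.32 Å (bond order 0.34). On the mean the two forming and breaking bonds have come 48% of their way at the saddle point; the 509 steps of its class computed alike show a median of 49%, eight of ten between 47% and 53%: this step lies at the lower edge of that span. These steps split at their median reaction energy, -2.0 kcal/mol: the half with the lower reaction energies has its saddle points at a median of 48%, the other half at 50%: in this class the bonds have come less far at the saddle points of the steps with the lower reaction energies; this step is of the half with the lower reaction energies. Beside two other classes computed alike, from the most downhill on, each with its median reaction energy and the median of how far the bonds have come at its saddle points: an epoxidation of an alkene by a peracid (the Prilezhaev reaction), 120 steps: -52.6 kcal/mol, 28%; a [2+2] cycloaddition of a ketene with a carbonyl compound to a beta-lactone, 342 steps: -30.7 kcal/mol, 34%; this step's class, 509 steps: -2.0 kcal/mol, 49%. With the geometries unchanged, a better level, ωB97M-V/def2-TZVP, gives this step a barrier of 44.4 kcal/mol.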